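In `C/[N:2]=[CH:6]/[O:1][C:9](=O)c1ccc(Br)cc1` a methyl group sits on N2, C6 bears one hydrogen, and O1 links C6 to C9, the carbonyl carbon of a benzoyl group with bromine para to C9. The product is `C[N:2]([CH:6]=[O:1])[C:9](=O)c1ccc(Br)cc1`. The step drawn here, read from left to right, is a Mumm rearrangement. In the reactant N2 has two neighbours, the methyl carbon and C6, and its bond to C6 is double. O1 is a bridging oxygen with a single bond to each of C6 and C9. N2 and C9 are joined through the chain of C6 and O1. In the step, the new bond N2-C9 forms and O1-C9 breaks: C9 passes from O1 to N2. C6-O1 rises to a double bond, and C6-N2 drops to a single bond. In the product N2 has three carbon neighbours: the methyl carbon, C6 and C9. C6 is a formyl carbon, and N2 carries this formyl group and the bromobenzoyl group side by side. Each barrier stands above the reactant at its lowest located minimum; no structure was relaxed in a solvent model: each such model acts on the gas-phase geometries as they are; the level is B3LYP-D3(BJ)/def2-SVP throughout, and the kind of energy is electronic. From a conductor-like polarizable continuum model of acetonitrile to the SMD (solvation model based on density) continuum model of acetonitrile this step's barrier goes from 22.0 kcal/mol to 21.5 kcal/mol, and the shift is -0.5 kcal/mol. In the class as counted, 155 steps, the same change of model shifts the barrier by -0.5 kcal/mol in the median, and by -0.8 kcal/mol to -0.3 kcal/mol in eight of ten; this step belongs to those counted and lies within that span. Turning to a further step of this class, the barrier in the conductor-like model of acetonitrile less 0.5 kcal/mol serves as the estimate of the one in the SMD model of acetonitrile; the margin that goes with the estimate is 0.3 kcal/mol, the span's greatest distance from the median; such a margin leaves each model's own error aside; the margin of this class is larger than half of its median shift (0.3 kcal/mol against 0.5 kcal/mol): in eight of ten counted steps the barrier shifts the same way, by -0.8 kcal/mol at one end and -0.3 kcal/mol at the other. For the step at hand, 22.0 kcal/mol less 0.5 kcal/mol gives 21.5 kcal/mol, the very value computed in the SMD model of acetonitrile, to the tenth; had nothing been taken off, 0.5 kcal/mol would lie between the two.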